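Which bonds change in the step `C[CH:2](O)[C:8](=O)[NH:3]CN>>C[CH2:2]O.NC[N:3]=[C:8]=O`, by how much is its barrier corrected, and what margin does a further step call for? The ring of atoms in which the bonds change holds four atoms at the saddle point: C2, C8, N3 and H3. The steps of one class all share one pattern of changing bonds between the same elements; in this step a carbon-hydrogen bond forms, a carbon-carbon bond breaks, a hydrogen-nitrogen bond breaks and a carbon-nitrogen single bond becomes a double bond; the members are steps that start from one molecule, taken from two public data sets and computed anew. The class takes in which changing bonds share an atom and leaves out all else in a structure; in size the members go up to 9 non-hydrogen atoms. The reactant `C[CH:2](O)[C:8](=O)[NH:3]CN` is a single molecule, an amide with its carbonyl carbon at C8. C8 bears the carbonyl oxygen and is joined to N3 on one side and to C2 on the other. C2 carries a methyl group, a hydroxyl group and a hydrogen atom of its own. N3 carries H3 and an aminomethyl group. N3-H3 breaks and C2-H3 forms, which puts H3 on carbon. C2-C8 breaks, and the one molecule becomes two. N3-C8 rises to a double bond. The first product, `C[CH2:2]O`, is ethanol, with C2 now bearing two hydrogens, one of them the former H3, beside its methyl and hydroxyl groups. The second, `NC[N:3]=[C:8]=O`, is an isocyanate: C8 now bears double bonds to N3 and to the oxygen, and N3 bears no hydrogen. B3LYP-D3(BJ)/def2-SVP, gas phase, for energies, geometries and harmonic frequencies alike; in this class one molecule passes through the saddle point, and both barriers count from the minimum at the reactant end of the path. No vibration is ever at rest; what all of them keep at absolute zero is the zero-point energy, and its change enters the barrier. This step's barrier: 87.0 kcal/mol in electronic energy, 81.9 kcal/mol with zero-point energy; the correction is -5.1 kcal/mol. Counted over 163 of the class's steps, the correction has a median of -5.1 kcal/mol; the middle four fifths reach from -6.6 kcal/mol to -3.5 kcal/mol; the step told here lies inside that range. On a further step of the class take 5.1 kcal/mol off the electronic barrier and keep a margin of 1.6 kcal/mol: that held in at least four of five counted steps. Here: 81.9 kcal/mol with the median correction, 81.9 kcal/mol by the calculation: 0.0 kcal/mol apart, inside the margin.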